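Which bonds have to be made and broken in `COC[CH2:5][OH:7].COC(=O)C[N:9]=[CH2:3]>>COC[CH:5]=[O:7].COC(=O)C[NH:9][CH3:3]`? As drawn, from left to right, this step is an uncatalysed transfer of two hydrogens from an alcohol to an imine.

Which atoms do the hydrogens pass between? H5 passes from C5 to C3: H5-C5 breaks and H5-C3 forms. H7 passes from O7 to N9: O7-H7 breaks and H7-N9 forms.

What sits at the reacting atoms of the alcohol `COC[CH2:5][OH:7]`? O7 is the hydroxyl oxygen and bears H7. C5 bears O7, H5, a second hydrogen and a methoxymethyl group.

What sits at the reacting atoms of the imine `[CH2:3]=[N:9]CC(=O)OC`? C3 is a terminal methylene carbon with two hydrogens, double-bonded to N9. N9 carries a methylene group that joins it to the methyl ester group.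

What is new in the products? C5-O7 rises to a double bond. The aldehyde `COC[CH:5]=[O:7]` has one hydrogen on C5. C3-N9 drops to a single bond. In the amine `[CH3:3][NH:9]CC(=O)OC`, C3 is a methyl carbon carrying the former H5, and N9 bears the former H7.

Barriers from the separated molecules, in electronic energy, in the gas phase, on geometries optimised at B3LYP-D3(BJ)/def2-SVP. At B3LYP/def2-SVP this step's barrier is 24.5 kcal/mol, at B3LYP-D3(BJ)/def2-SVP 16.9 kcal/mol: a move by -7.6 kcal/mol. In its class 188 steps are computed alike, median move -6.4 kcal/mol; eight of ten moves range from -7.8 kcal/mol to -5.1 kcal/mol: this step lies inside that span. What carries over to a next step computed alike is the barrier at B3LYP/def2-SVP plus the class's median, with an allowance of 1.4 kcal/mol, as an estimate of the barrier at B3LYP-D3(BJ)/def2-SVP: among the steps counted the allowance covered eight of ten or more. If nothing is added, this step's barrier at B3LYP/def2-SVP is 7.6 kcal/mol off the one at B3LYP-D3(BJ)/def2-SVP; the class's median added gives a sum of 18.1 kcal/mol, 1.2 kcal/mol away: within the allowance. This step does not belong to the 188 steps counted. B3LYP-D3(BJ)/def2-SVP puts this step's barrier too low: on the same geometries ωB97M-V/def2-TZVP gives 28.6 kcal/mol.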